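I start with the drawing. One member runs `CC(C)[B:8](C)[CH2:6][C:7]#[N:4]>>CC(C)[B:8](C)[N:4]=[C:7]=[CH2:6]`. The other starts from `C[B:8](c1cccc(C#N)c1)[CH2:6][C:7]#[N:4]`. On B8 I count three groups in each reactant: a methyl group, the cyanomethyl arm through C6, and the group that varies. That group is isopropyl in one member and 3-cyanophenyl in the other. Next to C6 sits C7, the nitrile carbon, and C7 carries N4 at the end of the arm. The varied group stands directly on B8. B8 is a reacting atom. I commit to the bond changes now. B8-N4 forms. B8-C6 breaks. C6-C7 rises to a double bond. C7-N4 drops to a double bond. Boron has walked from carbon to nitrogen along the arm, and C6 ends as a methylene end.

What should the swap on B8 do? The forecaster reasoned that a cyano group in the meta position would pull density out of boron. It reasoned that the empty orbital on boron would then accept more strongly and strengthen the incipient bond to the nitrogen lone pair. The aryl ring should give boron some conjugative donation in the reactant, but the forecaster judged that donation weak with the cyano group in that position. The isopropyl group was thought to leave boron less acidic. The forecaster expected the 3-cyanophenyl member to have the lower barrier. It guessed a size for the gap from the group acting through boron and not at the carbon that boron leaves.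

Here the level is ωB97M-V/def2-TZVP//B3LYP-D3(BJ)/def2-SVP in the gas phase, energies are told in electronic energy and a barrier is measured from the reactant at its lowest located minimum, save where something else is named. Direction first: the blind forecast that the 3-cyanophenyl member would have the lower barrier holds: the barrier in electronic energy above the reactant at its lowest located minimum at ωB97M-V/def2-TZVP//B3LYP-D3(BJ)/def2-SVP in the gas phase for the isopropyl member, 27.4 kcal/mol, is higher than that for the 3-cyanophenyl member, 26.0 kcal/mol. The blind forecast of 2.5 kcal/mol for the gap by which the 3-cyanophenyl member would lie below the other, both barriers taken in electronic energy above the reactant at its lowest located minimum at ωB97M-V/def2-TZVP//B3LYP-D3(BJ)/def2-SVP in the gas phase, came out 1.1 kcal/mol too large, which counts as a hit. For the swap on B8 I write down one line: the barrier in electronic energy above the reactant at its lowest located minimum at ωB97M-V/def2-TZVP//B3LYP-D3(BJ)/def2-SVP in the gas phase of the 3-cyanophenyl member lies 1.4 kcal/mol below that of the isopropyl member.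

Next I look at each transition state. Bond orders are Wiberg bond orders in the IAO basis and charges are IAO charges, at B3LYP-D3(BJ)/def2-SVP. The change sits on B8, and both bonds at B8 are the ones I ask about. How far have B8-N4 and B8-C6 come, what do C6 and N4 carry, and how evenly do the bonds move? The two members are about the same in the mean share of their change in bond order that the two forming and breaking bonds have made, the charge on C6, the charge on N4 and the synchronicity, all at the transition state. I also place the point on the path. The transition state is central in both members.

I go to B8 itself, the atom that holds the varied group. The charge on B8 at the transition state of the isopropyl member, 0.34 e, is more positive than that at the transition state of the 3-cyanophenyl member, 0.31 e.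

Now the end of the step. What does each member come to once N4 holds boron and C6 is a methylene end? The reaction energy in electronic energy between the reactant and the product, each at its lowest located minimum at ωB97M-V/def2-TZVP//B3LYP-D3(BJ)/def2-SVP in the gas phase for the isopropyl member, 1.1 kcal/mol, is higher than that for the 3-cyanophenyl member, -1.0 kcal/mol.

One last pair of numbers comes from the level used for the geometry. The barrier in electronic energy above the reactant at its lowest located minimum at B3LYP-D3(BJ)/def2-SVP in the gas phase for the isopropyl member, 27.2 kcal/mol, and that for the 3-cyanophenyl member, 26.4 kcal/mol, are about the same.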